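`CO[B:6](OC)[CH2:4][C:8]#[C:3]C.[CH2:2]=[O:1]`

Question: what happens, bond by bond, when the boron reagent meets the carbonyl compound, and how high is the barrier?

Answer: the bonds to be made are C3-C2 and B6-O1, and the bond to be broken is C4-B6, in the reaction `CO[B:6](OC)[CH2:4][C:8]#[C:3]C.[CH2:2]=[O:1]>>CO[B:6](OC)[O:1][CH2:2][C:3](C)=[C:8]=[CH2:4]`.

The boron reagent is `C[C:3]#[C:8][CH2:4][B:6](OC)OC`. Its B6 carries two methoxy groups and the methylene carbon C4; C4 is joined to C8, C8 is joined to C3 by the triple bond, and C3 carries a methyl group. The carbonyl compound is `[CH2:2]=[O:1]`, with C2 doubly bonded to O1.

The product is `[CH2:4]=[C:8]=[C:3](C)[CH2:2][O:1][B:6](OC)OC`. There B6 is parted from C4 and carries three oxygens, O1 among them. O1 is joined to C2, C2 is joined to C3, and C3 still carries its methyl group. C3, C8 and C4 now form a chain of two double bonds, so the triple bond of the reagent has gone and C4 is a terminal methylene group. As drawn, C8-C4 rises to a double bond, O1-C2 drops to a single bond, and C3-C8 goes from a triple to a double bond. The atoms C2, O1, B6, C4, C8 and C3 make up the ring of the transition state.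

The step drawn here, read from left to right, is a propargylboration of an aldehyde, in which the far end of the triple bond takes the carbonyl carbon over a ring of six.

For the path itself, unless something else is named, an energy here is an electronic energy at B3LYP-D3(BJ)/def2-SVP in the gas phase, and a barrier is counted from the complex of the two partners. The bond orders are of Wiberg's kind, in the IAO basis and the charges are IAO charges.

Take the bonds C3-C2, B6-O1 and C4-B6 on the path: at 3% of the stretch of the path in which the bonds change the electronic energy at B3LYP-D3(BJ)/def2-SVP in the gas phase is 3.2 kcal/mol above the complex of the two partners, with C3-C2 at 2.79 Å (bond order 0.04), B6-O1 at 2.22 Å (0.16), C4-B6 at 1.62 Å (0.89).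

Where does the transition state lie? The transition state comes at 47% of the stretch of the path in which the bonds change. How far have the bonds come there? Judged by how far the bond changes have come at the transition state, 35% on average (under 40% early, over 60% late), the transition state is early; the per cent of the stretch says where it lies on the way, which is another measure. How does B6-O1 stand against the other two bonds at that point? B6-O1 is further along than C3-C2 at the transition state, and at the transition state, B6-O1 is further along than C4-B6.

How high is the barrier? The calculation gives a barrier in electronic energy above the complex of the two partners at B3LYP-D3(BJ)/def2-SVP in the gas phase that comes to 7.6 kcal/mol. Beside it stands a barrier in electronic energy above the complex of the two partners at ωB97M-V/def2-TZVP//B3LYP-D3(BJ)/def2-SVP in the gas phase that comes to 10.0 kcal/mol.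

Do the bonds change together or one after the other? Along the path B6-O1 changes before C4-B6. B6-O1 reaches half of its change at 40% of the stretch of the path in which the bonds change, and C4-B6 reaches half of its change at 66% of that stretch. C3-C2 reaches half of its change at 62% of that stretch. The path runs in one stage.

Now look again at C3-C2, B6-O1 and C4-B6: at 98% of the stretch of the path in which the bonds change the electronic energy at B3LYP-D3(BJ)/def2-SVP in the gas phase is 24.2 kcal/mol below the complex of the two partners, with C3-C2 at 1.55 Å (bond order 0.94), B6-O1 at 1.38 Å (1.06), C4-B6 at 2.37 Å (0.10). At 98% of that stretch the path is not yet at its end: the energy there lies 18.2 kcal/mol above the minimum at the product end of the path. The step has a -42.4 kcal/mol reaction energy in electronic energy between the minima at the two ends of the path at B3LYP-D3(BJ)/def2-SVP in the gas phase.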